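`[NH:6]=[NH:8].C[Si](C)(C)CC[C:7]#[CH:3]`

Bonds to make and break: H6-N6 and N8-H8 break while H6-C3 and H8-C7 form, all in the same step, with H6 moving from N6 to C3 and H8 moving from N8 to C7. In that step N6-N8 rises to a triple bond and C3-C7 drops to a double bond. The whole reaction with its labels, for later reference: `[NH:6]=[NH:8].C[Si](C)(C)CC[C:7]#[CH:3]>>C[Si](C)(C)CC[CH:7]=[CH2:3].[N:6]#[N:8]`.

Now the two molecules. The one that gives up its hydrogens is diimide, `N=N`, labelled `[NH:6]=[NH:8]`. There isn't much to it: two nitrogens, N6 and N8, joined by a double bond, with one hydrogen on each and no other substituent.

The other partner is a terminal alkyne, `C#CCC[Si](C)(C)C`, labelled `C[Si](C)(C)CC[C:7]#[CH:3]`. C3 is the end carbon of the triple bond and carries one hydrogen of its own, which has no label and stays where it is. C7 is the inner alkyne carbon and carries the chain. Going out along that chain from C7, there are two methylene groups in a row and then a silicon with three methyl groups on it. The group right next to the reacting atoms is therefore a plain methylene on C7, and the trimethylsilyl group stands at the far end of the chain, on neither reacting carbon.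

Products: the alkene `C=CCC[Si](C)(C)C`, labelled `C[Si](C)(C)CC[CH:7]=[CH2:3]`, and dinitrogen, `[N:6]#[N:8]`. In the alkene, C3 is a methylene end holding its own hydrogen plus the former H6. C7 holds the former H8 and the same chain as in the alkyne, with both methylene groups and the trimethylsilyl group unchanged at its far end. N6 and N8 leave as dinitrogen, carrying no hydrogen.

A card of this reaction's class is counted over 43 reactions that we have computed ourselves, each with a path that joins its two ends; each is, as drawn, a diimide reduction of an alkyne; all of them pair diimide in its cis form with ethyne or another terminal alkyne. A barrier counts from the separated molecules; all energies are electronic, at ωB97M-V/def2-TZVP//B3LYP-D3(BJ)/def2-SVP in the gas phase. On the card the middle eight tenths of the barriers run from 2.1 kcal/mol to 3.9 kcal/mol, around a median of 3.4 kcal/mol. How far such an estimate carries, the members show: left out in turn and given the median of the others, they are missed by 0.6 kcal/mol on the mean; for 95% of them the estimate lies within two kcal/mol. For this reaction the estimate, the median of the other members, is 3.4 kcal/mol. The calculation gives a barrier of 2.7 kcal/mol. Against the card's middle eight tenths this barrier lies inside the span. The estimate is 0.7 kcal/mol too high; this miss is about as large as the card's mean error, 0.6 kcal/mol. At the saddle point, for H6-C3 eight of ten of the card's reactions have 1.67 Å to 1.75 Å, the card estimates 1.72 Å, and the calculation gives 1.68 Å; for H8-C7 eight of ten of the card's reactions have 1.72 Å to 1.78 Å, the card estimates 1.75 Å, and the calculation gives 1.71 Å; for H6-N6 eight of ten of the card's reactions have 1.11 Å to 1.13 Å, the card estimates 1.11 Å, and the calculation gives 1.13 Å; for N8-H8 eight of ten of the card's reactions have 1.10 Å to 1.11 Å, the card estimates 1.11 Å, and the calculation gives 1.12 Å. As judged by how far its bonds have changed, the saddle point is early.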